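Let us put the step on the board and read the groups around the reacting atoms: `CC(=O)N[C@H](C(=O)N1CCC[C@H]1C(=O)N1CCC[C@@H]1C(=O)N[C@H](C(N)=O)[C@H:2]([CH3:5])[O:4][C:7](C)=[O:1])[C@@H](C)O>>CC(=O)N[C@H](C(=O)N1CCC[C@H]1C(=O)N1CCC[C@@H]1C(=O)N[C@H](C(N)=O)[CH:2]=[CH2:5])[C@@H](C)O.C[C:7](=[O:4])[OH:1]`. C2 carries the acetate oxygen O4 and the methyl carbon C5, and it is joined to a carbon that bears an amide nitrogen and a primary amide group. O4 is bonded to the acetate carbon C7, which also carries the carbonyl oxygen O1. C5 has three hydrogens, and H5 is one of them.

In kind, the step is a loss of acetic acid from an acetate.

Across the arrow, O1-H5 forms, while C2-O4 and C5-H5 break. C2-C5 rises to a double bond, C7-O1 drops to a single bond and O4-C7 becomes double.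

What should we make of that from the drawing alone? The forecaster pictured a concerted cyclic movement with O1 reaching back for H5. The forecaster reasoned that with no base or catalyst the cost should be high. It reasoned that cleavage of C2-O4 should run ahead of the proton transfer. That should give C2 partial cationic character and the acetate unit partial anionic character. The forecaster expected the secondary carbon C2 to help. The amide nitrogen and the primary amide group next door should withdraw electrons and offset part of that gain. The forecaster assumed that an unactivated methyl group would give no acidifying help at C5. Nearby amide hydrogens of the backbone might win back part of the cost through contact with the acetate oxygens. The forecaster judged that H5 should sit somewhat nearer C5 than O1 because the carbon-oxygen cleavage should lead and the acetate oxygen should be a strong acceptor.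

Now the calculation. We begin with the two bonds that break, C2-O4 at 1.45 Å at the reactant end of the path and C5-H5 at 1.09 Å at the reactant end. Next to those stand O1-H5 at 1.32 Å and C2-O4 at 2.10 Å and C5-H5 at 1.31 Å at the saddle point.

Take the hydrogen. The guess of 1.33 Å for O1-H5 is 0.01 Å longer than the calculated value. The forecast of 1.28 Å for C5-H5 is 0.03 Å shorter than the calculated value. The acid product carries O1-H5 at 0.97 Å in the path's last minimum.

What about the character of these bonds? Here the Wiberg bond orders stem from GFN2-xTB. For the bonds that form and break, the optimised structure shows a bond order of 0.35 for O1-H5 at the transition state, a bond order of 0.24 for C2-O4 and a bond order of 0.46 for C5-H5. The three bonds that go between single and double carry a bond order of 1.36 for C7-O1, a bond order of 1.54 for O4-C7 and a bond order of 1.43 for C2-C5.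

Now we want energies.

The geometries and energies are those of a neural network potential named OrbMol v2. The potential was trained to match ωB97M-V/def2-TZVPD. A small network taught on like steps at the potential's target DFT level adjusted the electronic energies and left the geometries unchanged. On these, gas-phase free energy (low modes after Grimme, at 298 K and 1 atm) is meant, measured from the path's first minimum.

How high is the climb? The calculation arrives at a barrier that comes to 45.0 kcal/mol. The blind guess of 44.0 kcal/mol for the barrier lies 1.0 kcal/mol under the calculated value. The barrier belongs to a single starting conformer.

And where does the step stop? It closes with a 9.6 kcal/mol reaction energy between the path's two minima, with the products together as one complex. A hydrogen bond that is not drawn joins a hydrogen on nitrogen to O1 at the start and at the saddle point. Thermal terms stem from the uncorrected potential.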